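What stands on and beside the reacting atoms can be read directly from the drawing of the step: `COC(=O)[c:8]1c(=O)o[cH:4][cH:6][cH:9]1.C/[CH:1]=[CH:5]/C(F)(F)F>>COC(=O)[C@@:8]12C(=O)O[C@@H:4]([CH:6]=[CH:9]1)[C@H:5](C(F)(F)F)[C@H:1]2C`. The step drawn here, read from left to right, is a Diels-Alder reaction of a 2-pyrone with an alkene.

In the pyrone `COC(=O)[c:8]1[cH:9][cH:6][cH:4]oc1=O`, C8 carries the methyl ester group and is bonded on one side to the ring carbonyl carbon and on the other to C9. C4 carries one hydrogen and is bonded to the ring oxygen and to C6. C6 and C9 each carry one hydrogen, and they link C4 to C8 along the ring. The six ring atoms are thus C8, the carbonyl carbon, the ring oxygen, C4, C6 and C9. Of the two ring atoms that react, C8 has no hydrogen, whereas C4 has one. C8 therefore stands next to two carbonyl groups, that of the ester and that of the ring, and C4 stands on the ring oxygen.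

In the alkene `C/[CH:1]=[CH:5]/C(F)(F)F`, C1 carries a methyl group and C5 a trifluoromethyl group, and each of the two also carries one hydrogen. The pairing as drawn joins the methyl-bearing C1 to the ester-bearing C8, and the trifluoromethyl-bearing C5 to the oxygen-bound C4.

Two bonds form, C8-C1 and C4-C5, and no bond of the drawing breaks. With the pyrone ring written in localised bonds, C8-C9 and C6-C4 are its two carbon-carbon double bonds. Each of them drops to a single bond in the product, and C9-C6 rises to a double bond. C1-C5 drops to a single bond.

The product `COC(=O)[C@:8]12[CH:9]=[CH:6][C@H:4](OC1=O)[C@H:5](C(F)(F)F)[C@H:1]2C` is bicyclic. C8 and C4 are its bridgeheads, and three bridges of two atoms each run between them: C9 and C6, now joined by the double bond; the carbonyl carbon and the ring oxygen; and C1 and C5. C8 keeps the ester group and now has four carbon neighbours. C4 keeps its hydrogen and the ring oxygen. The trifluoromethyl group on C5 now stands next to C4, and the methyl group on C1 next to C8. The drawing also fixes four stereocentres, at C8, C4, C5 and C1. The drawing shows the two ends of the step alone.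

How far a bond has come means the share that it has made of its change in Wiberg bond order between the path's two ends; energies are electronic, at B3LYP-D3(BJ)/def2-SVP, in the gas phase, counted from the complex of the two partners. The step has a barrier of 24.3 kcal/mol and a reaction energy of -17.5 kcal/mol. The saddle point has C8-C1 at 2.30 Å (bond order 0.33) and C4-C5 at 2.13 Å (bond order 0.42). The 181 steps of its class, computed alike, have a median of 40% for how far the two forming bonds have come at the saddle point, and eight of ten lie between 37% and 43%; here it is 40% on the mean: this step lies inside that span. These steps split at their median reaction energy, -14.4 kcal/mol: the more downhill half has its saddle points at a median of 40%, the other half at 41%: within a point of each other: in this class the two halves do not part; this step is of the more downhill half. Three classes computed alike, in the order of their median reaction energies, each with that median and with the median of how far the bonds have come at its saddle points: 395 steps of the kind a 1,3-dipolar cycloaddition of a nitrile sulfide to an alkyne: -75.2 kcal/mol, 18%; this step's own class, 181 steps: -14.4 kcal/mol, 40%; 494 steps of the kind a retro-hetero-Diels-Alder loss of carbon dioxide from a 3,6-dihydro-2-pyranone to a diene: -0.4 kcal/mol, 53%. Eight of ten or more of the steps of this step's class keep within 3 points of its median; allow for as much on a next step of the class. This step's reaction energy is better taken from ωB97M-V/def2-TZVP, which on the same geometries gives -25.4 kcal/mol. At ωB97M-V/def2-TZVP the median reaction energy for this step's class would be about -21 kcal/mol in place of -14.4 kcal/mol. At ωB97M-V/def2-TZVP the median reaction energy for the 1,3-dipolar cycloaddition of a nitrile sulfide to an alkyne would be about -83 kcal/mol in place of -75.2 kcal/mol.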